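`C[N:8]([C:4](C(F)F)=[O:7])[SiH:3](C)C>>C/[N:8]=[C:4](\C(F)F)[O:7][SiH:3](C)C`

`C[N:8]([C:4](c1cccc(C#N)c1)=[O:7])[SiH:3](C)C>>C/[N:8]=[C:4](\c1cccc(C#N)c1)[O:7][SiH:3](C)C`

Read from left to right, both reactions drawn here are of one class: each is a 1,3-shift of a silyl group from nitrogen to oxygen.

Both the difluoromethyl member and the 3-cyanophenyl member share one reacting core: an amide unit in which the carbonyl carbon C4 is bonded to oxygen O7 and to nitrogen N8. N8 bears a methyl group and a dimethylsilyl group. The silicon atom, Si3, carries two methyl groups and one hydrogen atom in addition to its bond to N8.

In both reactions, Si3-O7 forms and Si3-N8 breaks. N8-C4 rises to a double bond, and C4-O7 drops to a single bond.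

One group differs between the members, and it stands on C4. In the difluoromethyl member, it is a carbon bearing two fluorine atoms and one hydrogen atom. In the 3-cyanophenyl member, it is a benzene ring joined to C4 through one ring carbon, with a cyano group at the meta position of that ring. C4 lies between N8 and O7, the two atoms that exchange Si3. The changed group is attached directly to C4, and that attachment stays intact in both reactions.

The products are isomers of the starting molecules. In each, C4 carries the varied group, a double bond to N8 and a single bond to O7. N8 carries the methyl group, and O7 carries the dimethylsilyl group.

No lower barrier is named where the two lie within 1.0 kcal/mol; the kind of energy and the medium stay the same throughout: electronic energy, in the gas phase; both levels are asked on one set of geometries, optimised at B3LYP-D3(BJ)/def2-SVP; the zero of both barriers is the reactant at its lowest located minimum.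

The difluoromethyl member comes to a barrier of 17.4 kcal/mol at B3LYP/def2-SVP, the 3-cyanophenyl member to one of 14.2 kcal/mol: the 3-cyanophenyl member has the lower one, by 3.2 kcal/mol.

For the difluoromethyl member the barrier at B3LYP-D3(BJ)/def2-SVP is 18.4 kcal/mol, for the 3-cyanophenyl member it is 15.0 kcal/mol; the 3-cyanophenyl member's is the lower by 3.4 kcal/mol.

The change from B3LYP/def2-SVP to B3LYP-D3(BJ)/def2-SVP moves the difluoromethyl member's barrier by +1.0 kcal/mol and the 3-cyanophenyl member's by +0.8 kcal/mol; with its sign, as the 3-cyanophenyl member's barrier less the difluoromethyl member's, the gap reads -3.2 kcal/mol and then -3.4 kcal/mol: a move of 0.2 kcal/mol.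

Taking the counted pairs of the class together, 244 pairs of 171 reactions, a gap moves by 0.2 kcal/mol in the median where a barrier moves by 1.0 kcal/mol (sizes alone), and by 0.5 kcal/mol or less in eight pairs of ten; of the 166 pairs whose gap is called at B3LYP/def2-SVP, the order is kept at B3LYP-D3(BJ)/def2-SVP by 157, turned round by none and too close to call for 9; this pair is one of those counted.

When a further pair of the class is taken up, the gap at B3LYP/def2-SVP stands for the gap at B3LYP-D3(BJ)/def2-SVP, give or take 0.5 kcal/mol in eight cases of ten; against a gap's 0.2 kcal/mol, a barrier's own median move is 1.0 kcal/mol: twice as much or more; these numbers are on the change of level alone, not on how true either level is.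

The gap of this pair moves by 0.2 kcal/mol, which lies within the 0.5 kcal/mol of eight in ten; and the order stands: the lower barrier is the 3-cyanophenyl member's at B3LYP/def2-SVP and at B3LYP-D3(BJ)/def2-SVP.

How often such an estimate holds was counted on some computed cases of the class; for further cases it may hold less often.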